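`Oc1ccc([C:4]([S:9][CH2:8][CH:7]=[CH2:3])=[CH2:1])cc1`

The ring of six reacting atoms at the saddle point, a chair, runs through C1, C4, S9, C8, C7 and C3 in the step `Oc1ccc([C:4]([S:9][CH2:8][CH:7]=[CH2:3])=[CH2:1])cc1>>Oc1ccc([C:4](=[S:9])[CH2:1][CH2:3][CH:7]=[CH2:8])cc1`. The step drawn here, read from left to right, is a Claisen-type [3,3]-sigmatropic rearrangement of an allyl vinyl or allyl aryl ether, sulfide or amine. The reactant `[CH2:3]=[CH:7][CH2:8][S:9][C:4](=[CH2:1])c1ccc(O)cc1` is a sulfide in which S9 links the vinyl carbon C4 to the allylic methylene carbon C8. C4 carries the terminal methylene C1 through a double bond, and it also bears a benzene ring with a hydroxyl group para to C4. C8 is bonded to C7, and C7 carries the terminal methylene C3 through a double bond. C1 and C3 each bear two hydrogens. One bond forms, C1-C3, and one breaks, S9-C8. C4-S9 rises to a double bond, and C1-C4 drops to a single bond. C8-C7 rises to a double bond, and C7-C3 drops to a single bond. The product `[CH2:8]=[CH:7][CH2:3][CH2:1][C:4](=[S:9])c1ccc(O)cc1` is a thioketone whose new carbon-carbon bond joins the methylene groups C1 and C3, and C8 now ends the chain as a terminal methylene. Both barriers count from the reactant at its lowest located minimum, at B3LYP-D3(BJ)/def2-SVP in the gas phase, with geometries and harmonic frequencies of that level; in this class one molecule passes through the saddle point. A barrier with zero-point energy is the electronic barrier plus the change in the energy that vibrations retain at absolute zero. This step's barrier: 18.9 kcal/mol in electronic energy, 18.8 kcal/mol with zero-point energy; the correction is -0.1 kcal/mol. The class is counted over 2,211 steps: their median correction is -1.4 kcal/mol, and four in five of them fall between -1.8 kcal/mol and -0.9 kcal/mol; the step told here lies over that range. For a further step of the class: its electronic barrier less 1.4 kcal/mol, margin 0.5 kcal/mol: enough in at least four of five counted steps. 18.9 kcal/mol less 1.4 kcal/mol leaves 17.5 kcal/mol; computed: 18.8 kcal/mol; the gap, 1.3 kcal/mol, lies outside the margin.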